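`O=[N+]([O-])c1ccc([N:6]=[N+:9]=[N-:7])cc1.FC(F)C[C:8]#[CH:3]`

Two bonds have to be made in this step, N6-C3 and N7-C8, and the drawing marks none for breaking. The reaction as drawn is `O=[N+]([O-])c1ccc([N:6]=[N+:9]=[N-:7])cc1.FC(F)C[C:8]#[CH:3]>>O=[N+]([O-])c1ccc(-[n:6]2[n:9][n:7][c:8](CC(F)F)[cH:3]2)cc1`.

The azide is `O=[N+]([O-])c1ccc([N:6]=[N+:9]=[N-:7])cc1`. Its chain of three nitrogens hangs on a benzene ring that also carries a nitro group: N6 is the nitrogen bonded to that ring, N9 is the middle one, and N7 is the terminal one. The alkyne is `FC(F)C[C:8]#[CH:3]`. C3 is the alkyne carbon that carries the hydrogen, and C8 is the alkyne carbon that carries the difluoroethyl group.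

Reading across the arrow, N6 ends up on C3 and N7 on C8. The hydrogen on C3 stays there, so C3 becomes a ring carbon with one hydrogen and C8 a ring carbon with the side chain. The ring of the product has five atoms, three nitrogens and two carbons. N9-N7 and C3-C8 both stand in that ring. The nitro group, the benzene ring and the difluoroethyl group come through the arrow as they are.

The step drawn here, read from left to right, is a 1,3-dipolar cycloaddition of an azide to an alkyne.

N6 and N7 belong to the azide, C3 and C8 to the alkyne. One note on the energies: the setting, unless another is named: electronic energy, B3LYP-D3(BJ)/def2-SVP, the gas phase, with a barrier measured from the complex of the two partners. One on the bonds: the bond orders are of Wiberg's kind, in the IAO basis.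

Now walk the path from the azide and the alkyne toward the ring. The atoms to watch are N6 and C3, and N7 and C8: 24% of the way along the stretch of the path in which the bonds change, the electronic energy at B3LYP-D3(BJ)/def2-SVP in the gas phase lies 18.3 kcal/mol above the complex of the two partners; N6-C3 measures 2.29 Å (bond order 0.20), N7-C8 measures 2.24 Å (0.22).

Where does the transition state lie? 31% of the stretch of the path in which the bonds change lies before the transition state. Judged by how far the bond changes have come at the transition state, 23% on average (under 40% early, over 60% late), the transition state is early; the per cent of the stretch says where it lies on the way, which is another measure.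

How high is it? The calculation gives an 18.9 kcal/mol barrier above the complex of the two partners, in electronic energy at B3LYP-D3(BJ)/def2-SVP in the gas phase. Beside that stands a 23.6 kcal/mol barrier above the complex of the two partners, in electronic energy at ωB97M-V/def2-TZVP//B3LYP-D3(BJ)/def2-SVP in the gas phase.

What do N6-C3 and N7-C8 look like on the way down from there? 75% of the way along the stretch of the path in which the bonds change, the electronic energy at B3LYP-D3(BJ)/def2-SVP in the gas phase lies 15.0 kcal/mol below the complex of the two partners; N6-C3 measures 1.81 Å (bond order 0.85), N7-C8 measures 1.54 Å (1.02).

From the point at 75% of that stretch the energy has 51.8 kcal/mol yet to fall to the minimum at the product end of the path. The drawn step has a reaction energy of -66.8 kcal/mol between the minima at the two ends of the path, in electronic energy at B3LYP-D3(BJ)/def2-SVP in the gas phase.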